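The bonds that have to break in `Cc1ccc(-[c:1]2[n:6][s:3][c:2](=O)[o:4]2)s1>>Cc1ccc([C:1]#[N+:6][S-:3])s1.O=[C:2]=[O:4]` are C1-O4 and S3-C2. As drawn, from left to right, this step is a loss of carbon dioxide from a 1,3,4-oxathiazol-2-one to a nitrile sulfide. The reactant `Cc1ccc(-[c:1]2[n:6][s:3][c:2](=O)[o:4]2)s1` is one neutral molecule, a five-membered heterocycle with a methyl-substituted thiophene ring as a substituent and a carbonyl oxygen outside the ring. Within the heterocycle, C1 is the atom that bears the thiophene ring, and C2 is the carbonyl carbon. C1-O4 joins that substituted carbon to the ring oxygen O4, and S3-C2 joins the ring sulfur S3 to the carbonyl carbon. With both bonds gone, the heterocycle is severed at two places, and the product side has two molecules. One fragment, with C1, N6 and S3, is the nitrile sulfide `Cc1ccc([C:1]#[N+:6][S-:3])s1`, an open chain with S3 at its end. The other, with C2, O4 and the carbonyl oxygen, is carbon dioxide `O=[C:2]=[O:4]`. No bond joins atoms that were unbonded in the reactant. C2-O4, a single bond in the ring, rises to a double bond in carbon dioxide. C1-N6 is drawn as a triple bond in the nitrile sulfide. N6 there has a formal positive charge and S3 a formal negative charge. Throughout this class one molecule becomes two; the level is B3LYP-D3(BJ)/def2-SVP in the gas phase, for geometries and harmonic frequencies too; a reaction energy here is the product side's energy less the reactant side's, taken between the separate, relaxed molecules of the two sides; 298.15 K, every species an ideal gas at 1 atm. The correction of this step is -13.9 kcal/mol: its reaction energy is 13.3 kcal/mol in electronic energy and -0.6 kcal/mol in free energy. One molecule ends as two, so vibration has turned into free motion: the entropy term alone comes to -12.6 kcal/mol; beside the entropy term stands -1.3 kcal/mol of zero-point energy and thermal enthalpy. Over 8,144 computed steps of every class in which one molecule becomes two (up to 24 non-hydrogen atoms), the median of the corrections is -15.1 kcal/mol and four in five fall between -17.1 kcal/mol and -13.3 kcal/mol; for a step whose class is not counted, that gives: electronic reaction energy less 15.1 kcal/mol, margin 2.0 kcal/mol. That margin comes from the steps counted, most of which lose a small molecule, and does not hold for every class: many steps that split a molecule take off about 18 kcal/mol. Within the class, over 261 counted steps, the correction has its median at -14.0 kcal/mol; -14.4 kcal/mol to -13.8 kcal/mol holds four of five; this step lies inside that range. The reaction energy in free energy of a further step of this class is estimated by its electronic reaction energy less 14.0 kcal/mol, the margin being 0.4 kcal/mol (how far that range reaches from its median); neither margin says how accurate a reaction energy is at this level: each measures the spread of the correction. This step by the coarser rule: -1.8 kcal/mol, against -0.6 kcal/mol from the calculation, a gap of 1.2 kcal/mol, inside that rule's margin of 2.0 kcal/mol. With the class known, 13.3 kcal/mol less 14.0 kcal/mol comes to -0.7 kcal/mol, which leaves 0.1 kcal/mol to the computed -0.6 kcal/mol, inside the class's margin of 0.4 kcal/mol; here the class's rule comes nearer. On the same geometries ωB97M-V/def2-TZVP gives this step an electronic reaction energy of +21.9 kcal/mol. In free energy that makes +8.0 kcal/mol, so the sign there depends on the level.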